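Let us put the step on the board: `Fc1ccc(/[CH:9]=[S+:8]/[O-:2])cc1.C[C:7]#[C:4]Br>>C[C:7]1=[C:4](Br)[C@H:9](c2ccc(F)cc2)[S:8][O:2]1`.

Two bonds have to form, C9-C4 and O2-C7. C9-S8 drops to a single bond, and the triple bond C4-C7 ends as a double bond. C4 carries the bromine and C7 the methyl group, while C9 carries the fluorophenyl group and its hydrogen. S8 has the positive formal charge and O2 the negative one. In the drawn product, C7, C4, C9, S8 and O2 close a ring of five atoms.

The step drawn here, read from left to right, is a 1,3-dipolar cycloaddition of a sulfine (a thiocarbonyl oxide) to an alkyne.

At the saddle point the reacting atoms form a ring of five atoms. We have that saddle point and the minima on both sides optimised at B3LYP-D3(BJ)/def2-SVP, and every other level here is a single point on those geometries. How high is the saddle point above the separated molecules? How far apart do the levels put it? What follows is electronic energy at B3LYP-D3(BJ)/def2-SVP in the gas phase wherever nothing else is named, with each barrier counted from the separated molecules.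

We take the shifts ahead of the heights. We start by holding the basis set of the geometry's level and taking another functional. In electronic energy in the gas phase, the change from B3LYP-D3(BJ)/def2-SVP to PBE0-D3(BJ)/def2-SVP//B3LYP-D3(BJ)/def2-SVP moves the barrier, counted from the separated molecules, by 0.2 kcal/mol, which counts as about the same. Now we return to the functional of the geometry's level and change its basis set. In electronic energy in the gas phase, the change from B3LYP-D3(BJ)/def2-SVP to B3LYP-D3(BJ)/def2-TZVP//B3LYP-D3(BJ)/def2-SVP raises the barrier, counted from the separated molecules, by 6.8 kcal/mol. Three levels remain, and each changes functional and basis set at once. In electronic energy in the gas phase, the change from B3LYP-D3(BJ)/def2-SVP to M06-2X/def2-TZVP//B3LYP-D3(BJ)/def2-SVP raises the barrier, counted from the separated molecules, by 11.0 kcal/mol. For the next one, in electronic energy in the gas phase, the change from B3LYP-D3(BJ)/def2-SVP to ωB97M-V/def2-TZVP//B3LYP-D3(BJ)/def2-SVP raises the barrier, counted from the separated molecules, by 9.4 kcal/mol. And for the third, in electronic energy in the gas phase, the change from B3LYP-D3(BJ)/def2-SVP to ωB97X-D/def2-TZVP//B3LYP-D3(BJ)/def2-SVP raises the barrier, counted from the separated molecules, by 12.8 kcal/mol.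

Now the heights themselves, in the same order of levels. The calculation gives a barrier of 8.2 kcal/mol in electronic energy above the separated molecules at B3LYP-D3(BJ)/def2-SVP in the gas phase. Beside it we write a barrier of 8.4 kcal/mol in electronic energy above the separated molecules at PBE0-D3(BJ)/def2-SVP//B3LYP-D3(BJ)/def2-SVP in the gas phase. Next on the board is a barrier of 15.0 kcal/mol in electronic energy above the separated molecules at B3LYP-D3(BJ)/def2-TZVP//B3LYP-D3(BJ)/def2-SVP in the gas phase. Then comes a barrier of 19.2 kcal/mol in electronic energy above the separated molecules at M06-2X/def2-TZVP//B3LYP-D3(BJ)/def2-SVP in the gas phase. The column also takes a barrier of 17.6 kcal/mol in electronic energy above the separated molecules at ωB97M-V/def2-TZVP//B3LYP-D3(BJ)/def2-SVP in the gas phase. It closes with a barrier of 21.0 kcal/mol in electronic energy above the separated molecules at ωB97X-D/def2-TZVP//B3LYP-D3(BJ)/def2-SVP in the gas phase.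

What about the two ends of the step, the separated reactants and the relaxed product? We begin a second column with a reaction energy in electronic energy between the separate, relaxed molecules of the two sides at B3LYP-D3(BJ)/def2-SVP in the gas phase that comes to -67.0 kcal/mol. Under it goes a reaction energy in electronic energy between the separate, relaxed molecules of the two sides at PBE0-D3(BJ)/def2-SVP//B3LYP-D3(BJ)/def2-SVP in the gas phase that comes to -73.9 kcal/mol. Next we have a reaction energy in electronic energy between the separate, relaxed molecules of the two sides at B3LYP-D3(BJ)/def2-TZVP//B3LYP-D3(BJ)/def2-SVP in the gas phase that comes to -49.9 kcal/mol. Then comes a reaction energy in electronic energy between the separate, relaxed molecules of the two sides at M06-2X/def2-TZVP//B3LYP-D3(BJ)/def2-SVP in the gas phase that comes to -55.8 kcal/mol. The board also carries a reaction energy in electronic energy between the separate, relaxed molecules of the two sides at ωB97M-V/def2-TZVP//B3LYP-D3(BJ)/def2-SVP in the gas phase that comes to -58.3 kcal/mol. This column closes with a reaction energy in electronic energy between the separate, relaxed molecules of the two sides at ωB97X-D/def2-TZVP//B3LYP-D3(BJ)/def2-SVP in the gas phase that comes to -54.3 kcal/mol.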